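Question: how does the ring of `Cc1ncnn1O` contract to the three-membered ring of `CC1=NC1/N=N/O`, where does the transition state lie on the path, and how high is the barrier?

The labelled reaction is `C[c:2]1[n:1][cH:4][n:6][n:9]1O>>C[C:2]1=[N:1][CH:4]1/[N:6]=[N:9]/O`. The reactant is a five-membered ring made of C2, N1, C4, N6 and N9. C2 carries a methyl group and N9 carries a hydroxyl group, while C4 bears only a hydrogen. C2 and C4 are both bonded to N1 and have no bond to each other. In the product C2, N1 and C4 make up a three-membered ring, and C4 carries a chain that runs through N6 and N9 to the hydroxyl group. As drawn, C2-C4 forms and N9-C2 breaks. The reacting atoms form a ring of four atoms at the transition state.

What would one expect from the structures alone? The forecaster reasoned that the ring gives up its cyclic stabilisation and that a three-membered ring has to be built, so the step should cost energy. The forecaster inferred that the transition state should therefore be late. The forecaster thought that nothing draws C2 and C4 toward each other in the reactant. It reasoned that the hydroxyl group on N9 should weaken N9-C2, since the oxygen was thought to stabilise the double bond growing between N6 and N9. N9-C2 was therefore expected to change before C2-C4, with the new bond still long at the top and closing only on the way down. The forecaster pictured a single transition state but a path in two stages, rupture and then closure. For the barrier, the forecaster argued that opening the ring with scant help from the new bond should be costly, and it guessed a value on that ground.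

Now the calculation. For the conventions, the level is B3LYP-D3(BJ)/def2-SVP in the gas phase and the energies are given in electronic energy, unless something else is named; a barrier is counted from the minimum at the reactant end of the path. For the bonds, by bond order is meant the Wiberg bond order in the IAO basis.

The place to look on the climb is the pair of contacts at C2, the one to N9 and the one to C4: at 75% of the stretch of the path in which the bonds change the electronic energy at B3LYP-D3(BJ)/def2-SVP in the gas phase is 95.0 kcal/mol above the minimum at the reactant end of the path, with C2-C4 at 1.95 Å (bond order 0.38), N9-C2 at 2.29 Å (0.28). Where is the top? The transition state lies at 78% of the stretch of the path in which the bonds change. On its position, the blind forecast that the transition state would be late holds: judged by how far the bond changes have come, the transition state is late.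

Beyond the top the thing to watch is the three-membered ring, again through the two contacts at C2: at 98% of the stretch of the path in which the bonds change the electronic energy at B3LYP-D3(BJ)/def2-SVP in the gas phase is 72.4 kcal/mol above the minimum at the reactant end of the path, with C2-C4 at 1.60 Å (bond order 0.88), N9-C2 at 2.35 Å (0.06).

Do the two bonds change one by one? The blind forecast that N9-C2 would change before C2-C4 along the path holds: along the path N9-C2 changes before C2-C4. Regarding the shape of the path, the forecast that the path would run in two stages does not hold: the path runs in one stage.

How high is the climb? The path's own top corresponds to a barrier of 95.4 kcal/mol in electronic energy above the minimum at the reactant end of the path at B3LYP-D3(BJ)/def2-SVP in the gas phase. A single-point energy on the same geometries yields a barrier of 97.3 kcal/mol in electronic energy above the minimum at the reactant end of the path at ωB97M-V/def2-TZVP//B3LYP-D3(BJ)/def2-SVP in the gas phase. The blind forecast of 52.0 kcal/mol for the barrier in electronic energy above the minimum at the reactant end of the path at B3LYP-D3(BJ)/def2-SVP in the gas phase came out 43.4 kcal/mol too low.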